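Student: You keep saying "the barrier" of this step, so which number is that?

Tutor: Two bonds have to be made in `CC[C:8]1=[CH:9][CH:2]=[CH:4]C1.c1coc([CH:6]=[O:3])n1>>CC[C@:8]12C[C@H:4]([CH:2]=[CH:9]1)[O:3][C@H:6]2c1ncco1`: C8-C6 and C4-O3. Nothing has to break outright. C6-O3 drops to a single bond, C8-C9 and C2-C4 each drop to a single bond, and C9-C2 rises to a double bond. The ethyl group stays on C8, and the oxazole ring stays on C6. The step drawn here, read from left to right, is a hetero-Diels-Alder reaction of a diene with a heterodienophile. At the transition state the reacting atoms form a ring of six atoms, and the shape is exo.

That gives us one saddle point to talk about. How high is it? In which kind of energy do we state that height, and from which zero do we count it?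

Let me fix a convention: unless the sentence names something else, read every energy as electronic energy at ωB97M-V/def2-TZVP on geometries from B3LYP-D3(BJ)/def2-SVP in the gas phase and every barrier as measured from the separated molecules. On that footing the step has a barrier of 17.5 kcal/mol at ωB97M-V/def2-TZVP//B3LYP-D3(BJ)/def2-SVP in the gas phase, in electronic energy, above the separated molecules.

Now let us walk through the kinds of energy, one at a time. With zero-point energy the step has a barrier of 19.5 kcal/mol at ωB97M-V/def2-TZVP//B3LYP-D3(BJ)/def2-SVP in the gas phase, in electronic energy with zero-point energy, above the separated molecules. Enthalpy comes next, with a barrier of 18.7 kcal/mol at ωB97M-V/def2-TZVP//B3LYP-D3(BJ)/def2-SVP in the gas phase, in enthalpy, above the separated molecules. Free energy then brings a barrier of 33.1 kcal/mol at ωB97M-V/def2-TZVP//B3LYP-D3(BJ)/def2-SVP in the gas phase, in free energy (harmonic, 1 atm), above the separated molecules. Treating the low modes after Grimme gives a barrier of 33.6 kcal/mol at ωB97M-V/def2-TZVP//B3LYP-D3(BJ)/def2-SVP in the gas phase, in free energy (low modes after Grimme, 1 atm), above the separated molecules.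

One more choice remains. A standard state for dissolved molecules is the fixed reference concentration at which the free energy of each species is stated. At that reference, the harmonic treatment brings a barrier of 31.2 kcal/mol at ωB97M-V/def2-TZVP//B3LYP-D3(BJ)/def2-SVP in the gas phase, in free energy (harmonic, 1 M), above the separated molecules. With the low modes after Grimme, the step has a barrier of 31.7 kcal/mol at ωB97M-V/def2-TZVP//B3LYP-D3(BJ)/def2-SVP in the gas phase, in free energy (low modes after Grimme, 1 M), above the separated molecules.

From where else can we count? The two partners also form a complex, and that minimum at the reactant end of the path is a starting point of its own. Counted from there, the step has a barrier of 21.9 kcal/mol at ωB97M-V/def2-TZVP//B3LYP-D3(BJ)/def2-SVP in the gas phase, in electronic energy, above the complex of the two partners. In free energy from that complex, with the low modes after Grimme, the step has a barrier of 25.3 kcal/mol at ωB97M-V/def2-TZVP//B3LYP-D3(BJ)/def2-SVP in the gas phase, in free energy (low modes after Grimme, 1 M), above the complex of the two partners.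

The saddle point is the same one in both counts; only the zero has moved. How far apart do the two zeros lie? Counted from the complex of the two partners the barrier in electronic energy at B3LYP-D3(BJ)/def2-SVP in the gas phase is 6.9 kcal/mol higher than counted from the separated molecules. The depth of the complex is no sharp number here: in a double-zeta basis close partners borrow each other's basis functions, and that lowers both the complex and the transition state by a few kcal/mol against the separated molecules.

Where does the step lead? The step has a reaction energy of -8.9 kcal/mol at ωB97M-V/def2-TZVP//B3LYP-D3(BJ)/def2-SVP in the gas phase, in electronic energy, between the minima at the two ends of the path. The path also shows a reaction energy of -2.4 kcal/mol at B3LYP-D3(BJ)/def2-SVP in the gas phase, in electronic energy, between the minima at the two ends of the path.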